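`FC(F)(F)Oc1cn[c:9]([N:5]=[N+:2]=[N-:6])[n:3]c1>>FC(F)(F)Oc1cn[c:9]2[n:5][n:2][n:6][n:3]2c1`

`c1ccc(-c2cn[c:9]([N:5]=[N+:2]=[N-:6])[n:3]c2)cc1>>c1ccc(-c2cn[c:9]3[n:5][n:2][n:6][n:3]3c2)cc1`

As drawn, from left to right, either reaction is an azide-tetrazole ring closure.

Both reactions start from a pyrimidine, a six-membered ring with two nitrogen atoms. An azide chain stands on C9, the ring carbon between those two nitrogens, one of which is labelled N3. The chain runs from C9 through N5 and N2 to N6, with a formal positive charge on N2 and a formal negative charge on N6. The same change is drawn in both reactions. The terminal atom N6 bonds to the ring nitrogen N3, and N3-N6 is the one new bond; no bond breaks as drawn. C9-N5, single in the azide, gains double-bond character in the new ring, which closes through C9, N5, N2, N6 and N3. The formal charges are gone from the drawing of the products. The one group that is changed sits on the ring carbon across from C9. In the trifluoromethoxy member, that carbon carries an oxygen bearing a trifluoromethyl group; in the phenyl member, it carries a benzene ring through a carbon-carbon bond. This carbon neither gains nor loses a bond, and it is next to no reacting atom: a single ring carbon separates it from N3. Each product is a tetrazole fused to the pyrimidine ring through the shared atoms C9 and N3, with the changed group in its place.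

At 1.0 kcal/mol or less a gap counts as too close to call; the kind of energy and the level stay the same throughout: electronic energy, at B3LYP-D3(BJ)/def2-SVP; one set of geometries, from the gas phase, serves both media; the zero of both barriers is the reactant at its lowest located minimum.

In the gas phase one finds a barrier of 25.9 kcal/mol for the trifluoromethoxy member and of 24.8 kcal/mol for the phenyl member; between the two lies a gap of 1.1 kcal/mol, the phenyl member being the lower.

The trifluoromethoxy member's barrier stands at 23.9 kcal/mol and the phenyl member's at 22.8 kcal/mol in a conductor-like polarizable continuum model of acetonitrile; the gap is 1.1 kcal/mol, and the lower barrier is the phenyl member's.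

Between the gas phase and the conductor-like model of acetonitrile the two barriers move by -2.0 kcal/mol (the trifluoromethoxy member) and -2.0 kcal/mol (the phenyl member); the gap, the phenyl member's barrier less the trifluoromethoxy member's, stays at -1.1 kcal/mol: no move, to the tenth.

With 424 pairs of 368 reactions of this class counted, by size, the median move is 1.0 kcal/mol for a barrier and 0.3 kcal/mol for a gap, and eight gaps of ten move by 0.5 kcal/mol or less; the order that is called in the gas phase, in 82 pairs, stands in the conductor-like model of acetonitrile in 59, is turned round in none and is too close to call in 23; this pair is among those counted.

Where a further pair of the class comes in, the gap in the conductor-like model of acetonitrile is usually found within 0.5 kcal/mol of the gap in the gas phase; against a gap's 0.3 kcal/mol, a barrier's own median move is 1.0 kcal/mol: twice as much or more; what is counted is how the change of medium carries through a pair, not the error of the continuum model.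

This pair's own move of the gap, 0.0 kcal/mol, lies within the 0.5 kcal/mol of eight in ten; the order of the two holds, with the phenyl member the lower in the gas phase as in the conductor-like model of acetonitrile.

How often such an estimate holds was counted on some computed cases of the class; for further cases it may hold less often.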